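The forecaster thought at once of a thermal cycloaddition between a carbonyl group and a carbon-carbon double bond. Partner A is `N/[CH:4]=[CH:8]\O`, which bears C4 and C8, and partner B is `[O:9]=[CH:6]O`, which bears C6 and O9. Partner A carries an amino group on C4 and a hydroxyl group on C8. In partner B, C6 carries a hydroxyl group and a double bond to O9. Two new bonds have to form, C4-C6 and C8-O9, and the drawn product has a ring of four atoms. The double bonds C8-C4 and C6-O9 drop to single bonds in that product.

The forecaster reasoned that an even closure would be disfavoured by the orbitals, and that one bond should run well ahead of the other. It reasoned that the hydroxyl group on C8 would push electrons onto C4, so that C4 should attack the carbonyl carbon C6. Positive charge should then gather on C8, and negative charge should gather on O9. The forecaster pictured C4-C6 as the bond well on its way at the transition state. C8-O9 should still be long, with the two atoms merely sensing each other. It guessed a distance for each of the two. The forecaster concluded that the transition state would sit around the middle of the path overall, and that this would be a central transition state. The forecaster judged that the closure would be costly because the carbonyl double bond should be strong. It thought that the donor groups would ease that cost in part.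

Now for the calculation, taken the way I read any new structure: orbitals, distances, electrons, then cost. Before the two molecules touch, the calculation has the HOMO of partner A at -4.9 eV at B3LYP-D3(BJ)/def2-SVP and the LUMO of partner B at -0.1 eV at B3LYP-D3(BJ)/def2-SVP. The pairing of the two molecules looks like this: the gap from the HOMO of partner A to the LUMO of partner B at B3LYP-D3(BJ)/def2-SVP, 4.8 eV, is smaller than the gap from the HOMO of partner B to the LUMO of partner A at B3LYP-D3(BJ)/def2-SVP, 9.2 eV. The path has a single stage.

The optimised transition state has a C4-C6 distance of 1.74 Å at the transition state, and the forecast of 1.98 Å for C4-C6 is 0.24 Å longer than the calculated value. Across the ring, the other new bond comes in at a C8-O9 distance of 2.18 Å: the forecast of 2.45 Å for C8-O9 is 0.27 Å longer than the calculated value. The finished ring has a C4-C6 distance of 1.56 Å at the product end of the path and a C8-O9 distance of 1.43 Å. The saddle point has a single imaginary frequency of 842i cm-1, and of the stretching of the two forming bonds in the imaginary mode, C4-C6 makes up 65%.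

Next come the electrons. The charges are IAO charges and the bond orders are of Wiberg's kind, in the IAO basis, at B3LYP-D3(BJ)/def2-SVP. Looking at each molecule as a whole, partner A has given up 0.42 e of charge at the transition state, and partner B has taken up 0.42 e of charge at the transition state. Atom by atom, the calculation sets -0.03 e on C8 at the reactant end of the path beside 0.25 e on C8 at the transition state. For the oxygen, the pair is -0.44 e on O9 at the reactant end of the path and -0.66 e on O9 at the transition state.

Then the bonds themselves. Of the two new bonds, the transition state has C4-C6 with a bond order of 0.63 and C8-O9 with a bond order of 0.26. Of the two old double bonds, it keeps C8-C4 with a bond order of 1.13 and C6-O9 with a bond order of 1.23. Counted as progress, C4-C6 has made 68% of its change in bond order, and C8-O9 has made 28% of its change in bond order. On average the two forming bonds stand at 48% of their change in bond order, and the blind forecast that the transition state would be central holds: this is a central transition state.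

What remains is the cost, the number any chemist turns to when deciding whether a step is worth thinking about. What follows is electronic energy at ωB97M-V/def2-TZVP on geometries from B3LYP-D3(BJ)/def2-SVP in the gas phase wherever nothing else is named, with each barrier counted from the complex of the two partners. Across the whole step, the calculation has a reaction energy in electronic energy between the minima at the two ends of the path at ωB97M-V/def2-TZVP//B3LYP-D3(BJ)/def2-SVP in the gas phase that comes to 7.4 kcal/mol. The climb comes out as a 55.7 kcal/mol barrier in electronic energy above the complex of the two partners at ωB97M-V/def2-TZVP//B3LYP-D3(BJ)/def2-SVP in the gas phase. The blind forecast of 28.0 kcal/mol for the barrier in electronic energy above the complex of the two partners at ωB97M-V/def2-TZVP//B3LYP-D3(BJ)/def2-SVP in the gas phase lies 27.7 kcal/mol under the calculated value.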